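`C/[N:5]=[C:7](C)/[CH:8]=[C:3](/c1ccc(Br)cc1)[CH3:9]`

Notes to self, starting from the drawing. N5 carries a methyl group and is double-bonded to C7. C7 carries a second methyl group and is joined to C8, a carbon with one hydrogen. C8 is double-bonded to C3, and C3 carries a para-bromophenyl group and the methyl carbon C9, which holds H9 among its three hydrogens. The whole step as drawn: `C/[N:5]=[C:7](C)/[CH:8]=[C:3](/c1ccc(Br)cc1)[CH3:9]>>C[NH:5]/[C:7](C)=[CH:8]\[C:3](c1ccc(Br)cc1)=[CH2:9]`

As drawn, from left to right, this step is a [1,5] sigmatropic shift of hydrogen from a methyl group, cis to the imine carbon and facing the lone pair of nitrogen, to the nitrogen of a 1-azadiene, giving a dienamine.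

Reading the two sides against each other, H9-C9 breaks and H9-N5 forms. Along the chain, C7-N5 drops to a single bond, C8-C7 rises to a double bond, C3-C8 drops to a single bond and C9-C3 rises to a double bond. The methyl group on N5, the methyl group on C7 and the para-bromophenyl group on C3 stay attached where they are. In the product, N5 holds the former H9 beside its methyl group, and C9 is a methylene end.

The saddle point and the minima on both sides were optimised at B3LYP-D3(BJ)/def2-SVP, and every other level in these notes is a single point on those structures. Open questions for this one saddle point: which way does each level shift the barrier, and by how much? How high is the barrier at each level? What energy separates reactant and product at each level?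

What follows is electronic energy at B3LYP-D3(BJ)/def2-SVP in the gas phase, with each barrier counted from the reactant at its lowest located minimum, wherever nothing else is named.

Shifts come first, one level at a time. Basis set first: going from B3LYP-D3(BJ)/def2-SVP to B3LYP-D3(BJ)/def2-TZVP//B3LYP-D3(BJ)/def2-SVP, in electronic energy in the gas phase, raises the barrier, counted from the reactant at its lowest located minimum, by 1.9 kcal/mol. Second on my list, going from B3LYP-D3(BJ)/def2-SVP to PBE0-D3(BJ)/def2-TZVP//B3LYP-D3(BJ)/def2-SVP, in electronic energy in the gas phase, moves the barrier, counted from the reactant at its lowest located minimum, by 0.4 kcal/mol: the two values count as about the same. Third on my list, going from B3LYP-D3(BJ)/def2-SVP to ωB97M-V/def2-TZVP//B3LYP-D3(BJ)/def2-SVP, in electronic energy in the gas phase, raises the barrier, counted from the reactant at its lowest located minimum, by 4.2 kcal/mol. Fourth and closing the list, going from B3LYP-D3(BJ)/def2-SVP to ωB97X-D/def2-TZVP//B3LYP-D3(BJ)/def2-SVP, in electronic energy in the gas phase, raises the barrier, counted from the reactant at its lowest located minimum, by 3.5 kcal/mol.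

Now the barriers themselves, in the same order of levels, with the starting level in front. Level after level on the same structures (the saddle point and the minima on both sides, from B3LYP-D3(BJ)/def2-SVP), the barrier in electronic energy above the reactant at its lowest located minimum in the gas phase reads 21.5 kcal/mol at B3LYP-D3(BJ)/def2-SVP, 23.4 kcal/mol at B3LYP-D3(BJ)/def2-TZVP, 21.1 kcal/mol at PBE0-D3(BJ)/def2-TZVP, 25.7 kcal/mol at ωB97M-V/def2-TZVP and 25.0 kcal/mol at ωB97X-D/def2-TZVP.

Now the two ends of the step, reactant against product, in that order of levels again. The starting level has a reaction energy that comes to 0.4 kcal/mol in electronic energy between the reactant and the product, each at its lowest located minimum at B3LYP-D3(BJ)/def2-SVP in the gas phase. Next comes a reaction energy that comes to 0.6 kcal/mol in electronic energy between the reactant and the product, each at its lowest located minimum at B3LYP-D3(BJ)/def2-TZVP//B3LYP-D3(BJ)/def2-SVP in the gas phase. Then comes a reaction energy that comes to 0.0 kcal/mol in electronic energy between the reactant and the product, each at its lowest located minimum at PBE0-D3(BJ)/def2-TZVP//B3LYP-D3(BJ)/def2-SVP in the gas phase. After that stands a reaction energy that comes to 0.9 kcal/mol in electronic energy between the reactant and the product, each at its lowest located minimum at ωB97M-V/def2-TZVP//B3LYP-D3(BJ)/def2-SVP in the gas phase. Closing the list is a reaction energy that comes to 0.6 kcal/mol in electronic energy between the reactant and the product, each at its lowest located minimum at ωB97X-D/def2-TZVP//B3LYP-D3(BJ)/def2-SVP in the gas phase.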